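The forecaster thought of a single step on seeing `C[c:8]1[n:6][n:10][cH:1][n:2][n:3]1.CC[C:5]#[CH:4]>>CC[C:5]1=[CH:4][C@@H:1]2[N:10]=[N:6][C@@:8]1(C)[N:3]=[N:2]2`, with both new carbon-carbon bonds closing at once. As drawn, from left to right, this step is a Diels-Alder reaction of an azine with an alkyne. Partner A is `C[c:8]1[n:6][n:10][cH:1][n:2][n:3]1`, which bears C1, N2, N3, N6, C8 and N10, and partner B is `[CH:4]#[C:5]CC`, which bears C4 and C5.

What can be read from the drawing alone? Partner A is one six-membered ring holding four nitrogen atoms. Two bonds form, C8-C5 and C1-C4. C1 carries a hydrogen and C8 a methyl group, while C4 carries a hydrogen and C5 an ethyl group. The two ends of each partner therefore differ, and everything past this point needs an argument.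

The forecaster reasoned that the methyl and ethyl groups would stand in each other's way at the C8-C5 end. It argued that the terminal carbon C4 would carry the larger orbital coefficient and would seek out the more electrophilic carbon C1. On both counts C8-C5 should be the longer forming bond at the saddle point, and C1-C4 should be the shorter. For the height of the climb, the forecaster judged a plain alkyl alkyne a poor partner here. It reasoned that the ring would have to distort substantially. It assumed that the methyl group on C8 would add slightly to the barrier. As for the position of the saddle point, the forecaster concluded that a concerted, exothermic step should have an early transition state.

Each of these claims needs its own number. Does the path stop anywhere on its way? Along the path the bonds change in one stage.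

The next thing to establish is the geometry of the saddle point. At the methyl-bearing end the optimised structure has a C8-C5 distance of 2.35 Å at the transition state. The forecast of 2.38 Å for C8-C5 proved 0.03 Å too long, which counts as a hit. What of the other end? There the calculation has a C1-C4 distance of 2.07 Å. The forecast of 2.20 Å for C1-C4 proved 0.13 Å too long, which counts as a hit. A distance means little without a reference, so what stands at the far end of the path? The product has a C8-C5 distance of 1.50 Å at the product end of the path and a C1-C4 distance of 1.49 Å.

Before any energy can be trusted, its terms have to be fixed. Unless the sentence names something else, read every energy as electronic energy at ωB97M-V/def2-TZVP on geometries from B3LYP-D3(BJ)/def2-SVP in the gas phase and every barrier as measured from the complex of the two partners. Which pair of frontier orbitals faces the narrower separation? The gap from the HOMO of partner B to the LUMO of partner A at B3LYP-D3(BJ)/def2-SVP, 4.3 eV, is smaller than the gap from the HOMO of partner A to the LUMO of partner B at B3LYP-D3(BJ)/def2-SVP, 7.5 eV.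

What does it cost to bring the partners into shape? For the ring the calculation charges 18.5 kcal/mol of electronic energy to distort partner A into its transition-state shape at B3LYP-D3(BJ)/def2-SVP in the gas phase. The alkyne needs 11.8 kcal/mol of electronic energy to distort partner B into its transition-state shape at B3LYP-D3(BJ)/def2-SVP in the gas phase. Against these two costs stands an electronic interaction energy of -15.8 kcal/mol between the two distorted partners at the transition state at B3LYP-D3(BJ)/def2-SVP in the gas phase. The 18.5 kcal/mol of electronic energy to distort partner A, the 11.8 kcal/mol of electronic energy to distort partner B and the electronic interaction energy of -15.8 kcal/mol between them add up to the barrier of 14.5 kcal/mol in electronic energy above the separated molecules at B3LYP-D3(BJ)/def2-SVP in the gas phase. One more count is needed. The computed climb comes out as a 24.6 kcal/mol barrier at ωB97M-V/def2-TZVP//B3LYP-D3(BJ)/def2-SVP in the gas phase, in electronic energy, above the complex of the two partners. The blind forecast of 24.5 kcal/mol for the barrier in electronic energy above the complex of the two partners at ωB97M-V/def2-TZVP//B3LYP-D3(BJ)/def2-SVP in the gas phase proved 0.1 kcal/mol too low, which counts as a hit. And how do the two ends of the path compare? The step carries a -33.5 kcal/mol reaction energy at ωB97M-V/def2-TZVP//B3LYP-D3(BJ)/def2-SVP in the gas phase, in electronic energy, between the minima at the two ends of the path.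

One question remains: how much of the bonding change has happened at the saddle point? Answering it requires a definition. Charges are IAO charges and bond orders are Wiberg bond orders in the IAO basis, at B3LYP-D3(BJ)/def2-SVP. The bond order of C8-C5 at the transition state, 0.26, is smaller than that of C1-C4, 0.37. In the drawn product N3-N2 and N6-N10 are double bonds, and so is C5-C4. The saddle point has an N3-N2 bond order of 1.59 at the transition state and an N6-N10 bond order of 1.59, along with a C5-C4 bond order of 2.47. For the forming bonds, the progress can be stated directly: C8-C5 has made 25% of its change in bond order, and C1-C4 has made 36% of its change in bond order. The two forming bonds have made 31% of their change in bond order on average. Are the two forming bonds moving as a pair? The calculation assigns a synchronicity of 0.83 at the transition state. The blind forecast that the transition state would be early holds: the transition state is early.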